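`[Rh+2:7]<-1<-2<-3<-4(<-[cH]5[cH]1[cH-]4[cH]3[cH]52)(<-[n:5]1c([OH:3])c2ccc(C)cc2cc1-c1ccc(c[cH:4]1)C)[O:6]C(C(C)(C)C)=[O:1]`

Two parts stay the same on both sides of the step: the isoquinoline, with its hydroxyl on the carbon beside N5 and its methyl on the fused benzene ring, and the tertiary butyl group on the acid carbon. The cyclopentadienyl ring also stays on the metal throughout. The step reads `[Rh+2:7]<-1<-2<-3<-4(<-[cH]5[cH]1[cH-]4[cH]3[cH]52)(<-[n:5]1c([OH:3])c2ccc(C)cc2cc1-c1ccc(c[cH:4]1)C)[O:6]C(C(C)(C)C)=[O:1]>>[Rh+2:7]1<-2<-3<-4<-5(<-[cH]6[cH-]2[cH]3[cH]4[cH]56)(<-[O:6]=C(C(C)(C)C)[OH:1])<-[n:5]2c(c3ccc(cc3cc2-c2ccc(c[c:4]12)C)C)[OH:3]`. Arrows mark ligand atoms that lend electrons to the metal, and neighbouring carbons with arrows are held side-on as one unit. The ligands of Rh7 at the start include cyclopentadienyl and pivalate, with N5 of the isoquinoline as a further donor. The pivalate holds the metal through O6 alone, leaving O1 open. What happens here is a carbon-hydrogen cleavage at rhodium in which a bound carboxylate takes the hydrogen. In the drawing Rh7-C4 and H4-O1 form while C4-H4 breaks. C4 lies on the methylphenyl ring, beside the carbon joined to the isoquinoline, and its new bond to the metal completes a ring through N5. At the end O1 carries the former H4 as a neutral acid, which stays on the metal through O6. The hydroxyl hydrogen H3 keeps its one bond in both drawings.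

How far from the metal does C4 sit before anything moves? What line do C4, H4 and O1 make as the hydrogen crosses? Does O6 keep its hold throughout, and what happens between O6 and H3? Coordinates and energies stem from OrbMol v2 (a neural network potential). At the start C4 is within reach of Rh7, a contact that is not drawn. Rh7-C4 is 2.47 Å in the first minimum, 2.17 Å in the transition state and 2.02 Å in the second minimum. In the first minimum C4-H4 is 1.09 Å, at the saddle point 1.32 Å, and H4-O1 is 1.35 Å in the transition state and 0.98 Å in the second minimum. The angle C4-H4-O1 measures 167° in the transition structure. Rh7-O6 is 2.08 Å at the saddle, against 2.04 Å in the first minimum and 2.14 Å in the second minimum, and Rh7-N5 reads 2.08 Å at the saddle, against 2.09 Å in the first minimum and 2.08 Å in the second minimum. The angle N5-Rh7-C4 is 77° at the transition state and 79° in the second minimum, and the angle O6-Rh7-C4 measures 102° in the transition structure. The distance H3···O6 is 1.9 Å at the saddle, against 1.8 Å in the first minimum and 2.6 Å in the second minimum.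

What does the crossing cost, and where does the step end up? The system is a singly charged cation, treated without a counterion. OrbMol v2 imitates ωB97M-V/def2-TZVPD; a small network taught at this level on like steps corrected the electronic energies. The electronic energies hold no zero-point energy, and a hydrogen moves in this step. Counting starts at the first minimum, with gas-phase electronic energy. The step passes a 9.5 kcal/mol barrier. A single starting conformer lies behind the barrier. The barrier starts from the form with one free carboxylate arm, not from the chelate. The second minimum sits 7.5 kcal/mol below the first.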